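Rings first. `c1[c:7](-[n:5]2[c:6]([cH:3]c(CN3CCN(C)CC3)c2C)-[c:9]2[c:4](ccc[cH:1]2)[F:2])ccc(F)c1`, compound P, is built on a pyrrole. Its ring nitrogen N5 carries a fluorophenyl ring through N5-C7, with the fluorine opposite C7 on that ring. Its carbon C6, bonded to N5, carries a second fluorophenyl ring through C9-C6. Around the pyrrole, the carbon on the other side of N5 holds a methyl group, and the next carbon holds a methylene bridge to a piperazine capped with a methyl group.

`[cH:16]1ccc([c:10]([c:18]1-[c:11]1[c:13]([F:17])ccc[cH:14]1)[C:12]#N)NC(c1nc2c(CNCC2)s1)=O`, compound Q, is built on a benzene ring. Its carbon C18 is joined through C18-C11 to a fluorophenyl ring. The ring carbon bonded to C10 carries an amide nitrogen, and the amide carbonyl leads to a thiazole, at the carbon between its sulfur and its nitrogen. That thiazole is fused to a saturated ring holding a secondary amine.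

Each shows a biaryl-type turn through the plane. In both drawings the ring that swings is a benzene ring with its fluorine on a carbon beside the joining bond, and that bond runs between aromatic carbons. The partner ring is what differs: a pyrrole with its nitrogen beside the axis in the first drawing, a benzene ring in the second. Behind structures and energies stands OrbMol v2, which is a neural network potential.

Take the pyrrole compound first, and look at the atoms flanking the joining bond. Of the four atoms beside the axis of compound P, N5 bears an aryl ring, C3 bears a hydrogen, C4 bears a fluorine and C1 bears a hydrogen. Now swing the fluorophenyl ring round through the plane of the pyrrole. At the top C4 of compound P faces C3 and C1 faces N5. At the top, where C4 of compound P meets C3, F2···H3 is down to 2.14 Å. The twist of one ring against the other of compound P is about 45° at the outset, 1° at the top and about 45° at the finish. The group joined through N5-C7 of compound P turns as well. Now for the cost of that journey, start to saddle. The zero is the starting form, with gas-phase electronic energy. The turn takes a climb of 3.7 kcal/mol to the saddle point for compound P. Each barrier comes from one starting conformer only. End minus start of compound P comes to 0.1 kcal/mol, and the two count as level. The potential was built to copy ωB97M-V with def2-TZVPD.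

Turn now to the benzene compound with its amide side chain, and read the flanking atoms the same way. Around C18-C11 of compound Q, C16 bears a hydrogen, C10 bears a cyano group, C14 bears a hydrogen and C13 bears a fluorine. Going through the plane brings C10 of compound Q past C14 and C16 past C13. The twist about C18-C11 of compound Q reads 0° at the top, against about 55° at the outset and about 55° at the finish. At the top the torsion angle C10-C18-C11-C13 of compound Q comes to 180°. On the edge where C10 of compound Q faces C14, the closest contact at the top is C12···H14 at 2.09 Å. Where C16 of compound Q passes C13, H16···F17 closes to 1.94 Å at the top. At the outset the angle C10-C18-C11 of compound Q is 121°, at the top 124°, at the finish 121°. C18-C11 of compound Q reads 1.50 Å at the top, against 1.48 Å at the outset and 1.48 Å at the finish. The full turn costs an 8.8 kcal/mol barrier for compound Q. End minus start of compound Q comes to 0.0 kcal/mol, and the two count as level. One way over the top was computed for each molecule, and more may exist.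

Now set the pair side by side on the page. The barrier of compound Q is 5.1 kcal/mol higher than that of compound P. Look back over the partner rings and the groups each one carries. These are different molecules, so a gap in barrier need not come from the axis alone.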